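Start with me at the reactant end of the path, class, and keep the whole reaction in view: `CO[Si](OC)(OC)/[CH:9]=[CH:3]/[O:8][CH2:1][CH:4]=[CH2:6]>>CO[Si](OC)(OC)[C@H:9]([CH2:6][CH:4]=[CH2:1])[CH:3]=[O:8]`. As drawn, from left to right, this step is a Claisen-type [3,3]-sigmatropic rearrangement of an allyl vinyl or allyl aryl ether, sulfide or amine.

Stay with the reactant and read its chain from one end to the other, using the labels. C9 carries the trimethoxysilyl group and a hydrogen, and a double bond joins it to C3. C3 is bonded to O8, and O8 is bonded to C1, a methylene carbon. C1 is bonded to C4, and a double bond joins C4 to the terminal methylene carbon C6. You can count six heavy atoms in that chain: C9, C3, O8, C1, C4 and C6. Its two ends, C9 and C6, are the atoms that meet.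

Now look at the product side of the drawing. C9 there holds the silyl group, the hydrogen, C3 and C6, and C3 is an aldehyde carbon with O8 as its oxygen. C1 is now the terminal methylene carbon of an allyl group, joined to C4 by a double bond. So you can name the bonds as drawn: C9-C6 forms and O8-C1 breaks. C3-O8 rises to a double bond, C1-C4 rises to a double bond, C9-C3 drops to a single bond and C4-C6 drops to a single bond. In the calculation, the six atoms of the chain form a ring at the transition state, and that ring has the boat shape.

For the bonds you need a measure: bond orders are Wiberg bond orders in the IAO basis. For the energies you need a reference as well: energies are given in electronic energy at B3LYP-D3(BJ)/def2-SVP in the gas phase and a barrier is counted from the minimum at the reactant end of the path, unless something else is named.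

Where does the transition state lie? The transition state comes at 41% of the stretch of the path in which the bonds change. Judged by how far the bond changes have come at the transition state, 45% on average (under 40% early, over 60% late), the transition state is central; the per cent of the stretch says where it lies on the way, which is another measure. Keep your eye on C9-C6 and O8-C1 at that spot: the point at 41% of the stretch of the path in which the bonds change has an electronic energy at B3LYP-D3(BJ)/def2-SVP in the gas phase of 33.1 kcal/mol above the minimum at the reactant end of the path, with 2.42 Å for C9-C6 (bond order 0.29), 2.01 Å for O8-C1 (0.36). How high is the climb, then? The calculation gives a 33.1 kcal/mol barrier above the minimum at the reactant end of the path, in electronic energy at B3LYP-D3(BJ)/def2-SVP in the gas phase. Right beside it stands a 39.2 kcal/mol barrier above the minimum at the reactant end of the path, in electronic energy at ωB97M-V/def2-TZVP//B3LYP-D3(BJ)/def2-SVP in the gas phase.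

Which of the two drawn bonds has come further at the transition state? O8-C1 is further along than C9-C6 at the transition state. And do they change together or one after the other? Along the path O8-C1 changes before C9-C6. O8-C1 has made half of its change by 34% of the stretch of the path in which the bonds change, and C9-C6 has made half of its change by 57% of that stretch. The path runs in one stage.

Now read C9-C6 and O8-C1 once more: the point at 96% of the stretch of the path in which the bonds change has an electronic energy at B3LYP-D3(BJ)/def2-SVP in the gas phase of 9.1 kcal/mol above the minimum at the reactant end of the path, with 1.72 Å for C9-C6 (bond order 0.88), 2.50 Å for O8-C1 (0.02). The path goes on beyond the point at 96% of that stretch: the energy there is still 23.7 kcal/mol above the minimum at the product end of the path. The step has a reaction energy of -14.6 kcal/mol between the minima at the two ends of the path, in electronic energy at B3LYP-D3(BJ)/def2-SVP in the gas phase.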